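`COC(=O)[N-:6]/[N+:5](C)=[N:9]/C.C[Se][CH:3]=[CH2:4]`

As drawn, a methoxycarbonyl group sits on N6 and a methyl group on each of N5 and N9, while a methylselanyl group sits on C3 and C4 is a methylene end carrying two hydrogens. The reaction is `COC(=O)[N-:6]/[N+:5](C)=[N:9]/C.C[Se][CH:3]=[CH2:4]>>COC(=O)[N:6]1[N:5](C)[N:9](C)[CH2:4][C@H:3]1[Se]C`. As drawn, from left to right, this step is a 1,3-dipolar cycloaddition of an azimine to an alkene.

What is each molecule? `C/[N:9]=[N+:5](\C)[N-:6]C(=O)OC` is an open chain of three nitrogens, with N5 in the middle and N6 and N9 at its ends. N6 bears a formal negative charge, N5 a formal positive charge, and N5 is double-bonded to N9, leaving the molecule neutral overall. `[CH2:4]=[CH:3][Se]C` is a two-carbon alkene: C3 carries one hydrogen and the selenium, and the selenium carries a methyl group.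

Which atoms join? The two ends of the chain meet the two alkene carbons. N9-C4 forms, linking the methyl-bearing end to the methylene end. N6-C3 forms, linking the nitrogen with the ester group to the carbon with the selenium. N5 takes no new bond.

What becomes of the double bonds? In the same step, N9-N5 drops to a single bond and C4-C3 drops to a single bond. The formal charges on N5 and N6 are absent from the drawn product.

What shape do the reacting atoms take? At the saddle point they form a ring of five atoms, and the transition state is endo.

What is new in the product? `COC(=O)[N:6]1[C@H:3]([Se]C)[CH2:4][N:9](C)[N:5]1C` contains a saturated five-membered ring of three nitrogens and two carbons. C3 now bears N6, the selenium and one hydrogen, and it is drawn as a stereocentre.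

Counted from the separated molecules: electronic energies, gas phase, geometries from B3LYP-D3(BJ)/def2-SVP throughout. Between B3LYP-D3(BJ)/def2-SVP and B3LYP-D3(BJ)/def2-TZVP this step's barrier moves by +5.8 kcal/mol: from 2.4 kcal/mol to 8.2 kcal/mol. The class's own record, 162 steps computed alike: a median move of +6.4 kcal/mol, eight of ten from +4.5 kcal/mol to +7.8 kcal/mol: this step lies inside that span. A next step of this class computed alike: its barrier at B3LYP-D3(BJ)/def2-SVP plus the class's median, give or take 1.9 kcal/mol, is what to expect at B3LYP-D3(BJ)/def2-TZVP: it held in eight of ten or more of these steps. For this step the sum is 8.8 kcal/mol and the barrier at B3LYP-D3(BJ)/def2-TZVP 8.2 kcal/mol: 0.6 kcal/mol apart, within the allowance; with nothing added the two barriers lie 5.8 kcal/mol apart; this step is itself among the 162 steps counted.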